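Methoxy member: `FC(F)(F)c1ccc([N:7]=[N+:8]=[N-:3])cc1.CO[CH:4]=[CH2:5]>>CO[C@H:4]1[N:3]=[N:8][N:7](c2ccc(C(F)(F)F)cc2)[CH2:5]1`

Cyclopropyl member: `FC(F)(F)c1ccc([N:7]=[N+:8]=[N-:3])cc1.C1CC1[CH:4]=[CH2:5]>>FC(F)(F)c1ccc([N:7]2[N:8]=[N:3][C@@H:4](C3CC3)[CH2:5]2)cc1`

The two reactions shown share their class: either one, taken from left to right as drawn, is a 1,3-dipolar cycloaddition of an azide to an alkene.

One swap separates the two: a methoxy group in the methoxy member, a cyclopropyl group in the cyclopropyl member. Note to self, start with the left-hand side, which has the same layout in both reactions. There are two separate molecules. One is the azide, a chain N7, N8, N3, joined through N7 to a benzene ring with a trifluoromethyl group para to it; N8 carries a formal plus charge and N3 a formal minus charge. The other is the alkene, with the double bond C4-C5: C5 is a bare methylene end, and C4 holds one hydrogen and the varied group.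

The right-hand side is one neutral molecule in each reaction, with a ring of five atoms: N7, N8, N3, C4, C5. Two bonds are new there: N7-C5 forms and N3-C4 forms. No pair of atoms bonded on the left comes apart on the right. N7-N8 drops to a single bond, and C4-C5 drops to a single bond.

The varied group sits directly on C4, an atom whose bonds change, on both sides of the arrow. On the right, C4 is a ring carbon bonded to N3 and C5. The atom attached to C4 is oxygen in the methoxy member, with the methyl beyond it, and a ring carbon in the cyclopropyl member, with the other two ring carbons beyond it.

Structures are not part of the comparison: reactants and products are those of B3LYP-D3(BJ)/def2-SVP, and so are the harmonic frequencies; for both members the reaction energy is taken between the separate, relaxed molecules of the two sides, right-hand side less left-hand side; reaction energies are ranked with their signs, the more negative being the lower, and not ranked at 1.0 kcal/mol or less apart; the reaction energies compared come from the single level B3LYP-D3(BJ)/def2-SVP, for the gas phase; in the free energies the temperature is 298.15 K and each molecule is an ideal gas at 1 atm; both reactions join two molecules into one; the entropy lost with the free motion of two molecules enters only the free energy, with a plus sign.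

The reaction energies in electronic energy are -26.7 kcal/mol (the methoxy member) and -28.6 kcal/mol (the cyclopropyl member); the difference comes to 1.9 kcal/mol, and the lower value belongs to the cyclopropyl member.

The methoxy member has a reaction energy of -10.1 kcal/mol in free energy, the cyclopropyl member one of -12.2 kcal/mol; the cyclopropyl member's reaction energy is the lower of the two, by 2.1 kcal/mol.

The cyclopropyl member's reaction energy less the methoxy member's equals the energy of an exchange on paper, in which the cyclopropyl member's reaction runs forwards and the methoxy member's backwards.

On going from electronic energy to free energy the reaction energy of the methoxy member shifts by +16.6 kcal/mol, the one of the cyclopropyl member by +16.4 kcal/mol; the difference reads -1.9 kcal/mol in electronic energy and -2.1 kcal/mol in free energy and so changes by 0.2 kcal/mol.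

Within the class (490 counted pairs from 505 reactions), this change of the kind of energy shifts a reaction energy by 17.6 kcal/mol and the difference within a pair by 0.4 kcal/mol, median sizes; in eight pairs out of ten the difference changes by at most 0.7 kcal/mol; 350 pairs can be ranked in electronic energy, and in free energy the ranking is unchanged in 320, reversed in 1 and lost, as too close, in 29; this pair was itself counted.

Looking ahead to the next pair of this class, take the difference as it stands in electronic energy and use that value in free energy: eight pairs out of ten stay within 0.7 kcal/mol; in 320 of the 350 ranked pairs the lower member stays the same; for a single reaction energy the median shift is 17.6 kcal/mol, two times the difference's 0.4 kcal/mol or more; what is measured is the change of the kind of energy, not the error of the harmonic treatment.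

In this pair the difference changes by 0.2 kcal/mol, within the rule's 0.7 kcal/mol; in electronic energy as in free energy, the lower reaction energy belongs to the cyclopropyl member.

How often such an estimate holds was counted on some computed cases of the class; for further cases it may hold less often.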